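`C[C:3](=O)[N:9](C)[O:4][CH2:7]C`

The bonds C7-N9, to be made, and C7-O4, to be broken, belong to this reaction: `C[C:3](=O)[N:9](C)[O:4][CH2:7]C>>C[C:3](=O)[N+:9](C)([O-:4])[CH2:7]C`. What changes in this step is this: a carbon-nitrogen bond forms and a carbon-oxygen bond breaks; the class of this step holds steps that start from one molecule, taken from two public data sets and computed anew, that share one pattern of such changes with it. The sorting looks at the changing bonds and at which of them share an atom, at nothing beyond in the molecule; the members hold up to 10 non-hydrogen atoms. The reactant is an acetamide with no hydrogen on its nitrogen: N9 carries the acetyl carbon C3, a methyl group and the ethoxy oxygen O4. C3 bears the carbonyl oxygen and a second methyl group. O4 has two neighbours, N9 and the methylene carbon C7, and C7 bears two hydrogens and the terminal methyl group of the ethyl chain. N9 and O4 are directly bonded, which places C7 two bonds from N9. The reactant carries no formal charge, and reactant and product are open-chain isomers of each other. The ethyl group passes from oxygen to nitrogen within the one molecule, attached through its methylene carbon C7 on both sides of the reaction. In the product, C7-N9 is the new bond. N9 now bears four substituents, namely C3, the methyl group, C7 and O4, and a formal positive charge, while O4, bonded to N9 alone, bears a formal negative charge. Gas phase, electronic energies, barriers from the minimum at the reactant end of the path; the geometries come from B3LYP-D3(BJ)/def2-SVP. Between M06-2X/def2-TZVP and ωB97M-V/def2-TZVP this step's barrier moves by -2.5 kcal/mol: from 78.8 kcal/mol to 76.3 kcal/mol. That move has a median of -2.3 kcal/mol in its class (120 steps computed alike) and runs from -3.1 kcal/mol to -0.2 kcal/mol in eight of ten: this step lies inside that span. What carries over to a next step computed alike is the barrier at M06-2X/def2-TZVP plus the class's median, with an allowance of 2.1 kcal/mol, as an estimate of the barrier at ωB97M-V/def2-TZVP: it held in eight of ten or more of these steps. This step's own barriers, 78.8 kcal/mol at M06-2X/def2-TZVP and 76.3 kcal/mol at ωB97M-V/def2-TZVP, differ by 2.5 kcal/mol; the sum with the median, 76.5 kcal/mol, is 0.2 kcal/mol off, within the allowance. This step is itself among the 120 steps counted.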